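Start with what has to be made and broken in `CC[CH:3]=[C:5]=O.C1C[CH:7]=[CH:1]O1>>CC[C@H:3]1[C:5](=O)[C@@H:7]2CCO[C@H:1]12`: the bonds to be made are C3-C1 and C5-C7, and the bonds to lose order are C3-C5 and C7-C1. As drawn, from left to right, this step is a [2+2] cycloaddition of a ketene with an alkene to a cyclobutanone.

Now take the two molecules one at a time. What is the left-hand molecule? It is ethylketene, a chain in which C5 holds a double bond to C3 and a double bond to oxygen. C3 carries one hydrogen and an ethyl group. C5 carries no hydrogen at all.

And the right-hand molecule? It is dihydrofuran, a five-membered ring of four carbons and one oxygen, with C7-C1 as its one double bond. C1 carries one hydrogen and is bonded to the ring oxygen. C7 carries one hydrogen and is bonded to a ring methylene group. A second methylene group links that one to the oxygen.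

Which atoms pair up? Read the labels across the arrow. C3, the carbon with the ethyl group, bonds to C1, the carbon on the ring oxygen: C3-C1 forms. C5, the ketene carbon that holds the oxygen, bonds to C7: C5-C7 forms. Is anything broken outright? You will find no such bond: C3-C5 drops to a single bond, and C7-C1 drops to a single bond.

What is new in the product? You now have a four-membered ring of C3, C5, C7 and C1, fused to the five-membered ring along C7-C1. C5 is its ketone carbon, C3 bears the ethyl group, C1 bears the ring oxygen, and C3, C7 and C1 are drawn as stereocentres.

In this class two molecules meet at the saddle point; level, geometries and harmonic frequencies: B3LYP-D3(BJ)/def2-SVP, gas phase; both barriers count from the separated molecules. Zero-point energy is what a molecule's vibrations keep at absolute zero; a barrier takes in its change from starting point to saddle point. The barrier goes from 11.6 kcal/mol in electronic energy to 13.3 kcal/mol with zero-point energy: by +1.7 kcal/mol. In the 86 reactions counted for this class the median correction is +1.4 kcal/mol, four in five from +0.9 kcal/mol to +1.9 kcal/mol. For a further reaction of the class: its electronic barrier plus 1.4 kcal/mol, margin 0.5 kcal/mol: enough in at least four of five counted reactions. 11.6 kcal/mol plus 1.4 kcal/mol makes 13.0 kcal/mol; computed: 13.3 kcal/mol; the gap, 0.3 kcal/mol, lies inside the margin.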